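`CC(=O)[C:7]#[N+:6][O-:1].FC(F)(F)[C:2]#[CH:3]`

Two bonds have to be made, C7-C3 and O1-C2, and the drawing of the step carries the same atom labels: `CC(=O)[C:7]#[N+:6][O-:1].FC(F)(F)[C:2]#[CH:3]>>CC(=O)[c:7]1[n:6][o:1][c:2](C(F)(F)F)[cH:3]1`. The step drawn here, read from left to right, is a 1,3-dipolar cycloaddition of a nitrile oxide to an alkyne.

On the left stand two small molecules. The nitrile oxide `CC(=O)[C:7]#[N+:6][O-:1]` has the chain C7, N6, O1: C7 is triple-bonded to N6, N6 carries a formal plus charge, and O1, singly bonded to N6, carries a formal minus charge. An acetyl group sits on C7, with its carbonyl carbon bonded directly to that atom. The alkyne `FC(F)(F)[C:2]#[CH:3]` has its triple bond between C2 and C3; C2 bears a trifluoromethyl group and C3 bears one hydrogen.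

On the right stands one molecule, `CC(=O)[c:7]1[n:6][o:1][c:2](C(F)(F)F)[cH:3]1`, an isoxazole: a five-membered ring of C7, N6, O1, C2 and C3, with no formal charges drawn. The new bond C7-C3 joins the nitrile oxide carbon to the alkyne carbon that bears hydrogen. The new bond O1-C2 joins the oxygen to the alkyne carbon that bears the trifluoromethyl group. Both triple bonds of the left side are absent from the drawing on the right: the atoms that carried them are now ring neighbours.

By reaction energy is meant the difference between the separate, relaxed molecules of the two sides; both levels are run on one set of geometries, from B3LYP-D3(BJ)/def2-SVP; all energies are electronic energies in the gas phase. For this step the calculation gives a reaction energy of -85.7 kcal/mol at B3LYP-D3(BJ)/def2-SVP and of -79.6 kcal/mol at B3LYP-D3(BJ)/def2-TZVP, a shift of +6.1 kcal/mol. Within the class, over 231 counted steps, the median shift is +6.5 kcal/mol, with eight of ten between +5.4 kcal/mol and +7.7 kcal/mol; among those counted, this step lies inside that span. With a further step of this class in hand, the reaction energy at B3LYP-D3(BJ)/def2-TZVP is estimated as the one at B3LYP-D3(BJ)/def2-SVP plus 6.5 kcal/mol, with a margin of 1.2 kcal/mol (how far the span above reaches from its median); that margin is on the change of level alone. Applied to this step, the rule turns -85.7 kcal/mol into -79.2 kcal/mol (plus 6.5 kcal/mol); the value computed at B3LYP-D3(BJ)/def2-TZVP is -79.6 kcal/mol, a gap of 0.4 kcal/mol, inside the margin.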